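Both paths start from the same two molecules, `C=CC#[N+][O-]` and `C=C(C)CC`. In `C=C[C:6]#[N+:4][O-:5]`, C6 carries the vinyl group and is triple-bonded to N4, and N4, with a formal positive charge, carries O5, with a formal negative charge. In `CC[C:1](C)=[CH2:3]`, C1 bears a methyl and an ethyl group and is double-bonded to the methylene end, C3. On both paths two new bonds form, and a five-membered ring closes from C6, N4, O5, C3 and C1. C6-N4 goes from a triple to a double bond in the drawn products, and the bond between C1 and C3 drops to a single bond.

Where, then, do the paths part? They part at the question of which alkene carbon meets which end of the other molecule. On one path C6-C3 and O5-C1 form, and the substituted carbon ends up on oxygen: `C=C[C:6]#[N+:4][O-:5].CC[C:1](C)=[CH2:3]>>C=C[C:6]1=[N:4][O:5][C@:1](C)(CC)[CH2:3]1`. On the other C6-C1 and O5-C3 form, and the substituted carbon ends up on carbon, in `C=CC1=NOC[C@]1(C)CC`. How long are the new bonds at each transition state, how high is each barrier, and what differs between the two saddle points?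

The lengths come first. The charges are IAO charges and the bond orders are of Wiberg's kind, in the IAO basis, at B3LYP-D3(BJ)/def2-SVP. At each transition state the reacting atoms form a ring of five atoms. The optimised structure for the substituted carbon at oxygen has lengths of 2.24 Å for C6-C3 and 2.45 Å for O5-C1 at the transition state of the substituted carbon at oxygen path. Its rival has lengths of 2.22 Å for C6-C1 and 2.29 Å for O5-C3 at the transition state of the substituted carbon at carbon path.

How far along the path do these saddle points lie? The transition state is early in both paths.

How high are the two barriers from the shared starting point? What follows is electronic energy at ωB97M-V/def2-TZVP on geometries from B3LYP-D3(BJ)/def2-SVP in the gas phase wherever nothing else is named, with each barrier counted from the separated molecules. As computed, going from the substituted carbon at carbon path to the substituted carbon at oxygen path lowers the barrier in electronic energy above the separated molecules at ωB97M-V/def2-TZVP//B3LYP-D3(BJ)/def2-SVP in the gas phase by 6.1 kcal/mol, from 18.5 kcal/mol to 12.4 kcal/mol. The substituted carbon at oxygen path is favoured over the substituted carbon at carbon path, of the paths computed.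

What do the charges show at the two saddle points? C6 joins a carbon on both paths, and this atom is the place to start. In the calculation, the charge on C6 at the transition state of the substituted carbon at carbon path, 0.02 e, and that at the transition state of the substituted carbon at oxygen path, 0.04 e, are about the same.

And O5, the atom that takes the other new bond? The optimised structures give this comparison: the charge on O5 at the transition state of the substituted carbon at oxygen path, -0.33 e, is more negative than that at the transition state of the substituted carbon at carbon path, -0.30 e.

The two alkene carbons swap partners across the fork, and each path has its own pair of charges on them. One saddle point carries C3 with a charge of -0.33 e at the transition state of the substituted carbon at oxygen path and C1 with a charge of 0.08 e. The other carries C1 with a charge of 0.01 e at the transition state of the substituted carbon at carbon path and C3 with a charge of -0.26 e.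

How do the two ring products stand in energy? The calculation finds that the reaction energy in electronic energy between the separate, relaxed molecules of the two sides at ωB97M-V/def2-TZVP//B3LYP-D3(BJ)/def2-SVP in the gas phase on the substituted carbon at carbon path, -47.4 kcal/mol, is higher than that on the substituted carbon at oxygen path, -53.5 kcal/mol.

One comparison of the two barriers remains, on the method that supplied the geometries. Here the computed result is that the barrier in electronic energy above the separated molecules at B3LYP-D3(BJ)/def2-SVP in the gas phase on the substituted carbon at carbon path, 13.5 kcal/mol, is higher than that on the substituted carbon at oxygen path, 7.4 kcal/mol.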